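Start with the groups on the reacting atoms, and keep your eye on this reaction: `c1ccc([N+:7](=[CH2:2])[O-:8])cc1.N#C[C:4]#[C:1]C#N>>N#C[C:4]1=[C:1](C#N)[O:8][N:7](c2ccccc2)[CH2:2]1`. The step drawn here, read from left to right, is a 1,3-dipolar cycloaddition of a nitrone to an alkyne.

What do you see in the first molecule? The nitrone has a methylene end, C2, which carries two hydrogens and is joined by a double bond to N7. N7 bears the phenyl ring and a formal positive charge. Its other neighbour is O8, with a formal negative charge. And the second molecule? C4 and C1 are the two carbons of the triple bond, and each of them bears one cyano group. You have two ends on the nitrone, C2 and O8, and two ends on the alkyne, C4 and C1.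

Now look at the right-hand side. What do you find there? You find one molecule with a ring of five atoms, which you can read off in the order C2, C4, C1, O8, N7. Which bonds are new? There are two: C2-C4 joins the methylene end to one alkyne carbon, and O8-C1 joins the oxygen to the other. What is gone? The double bond C2-N7 drops to a single bond, and the triple bond between C4 and C1 is drawn double in the ring. The two formal charges are gone as well, with N7 and O8 drawn neutral. Both cyano groups now stand on that ring double bond. Their two carbons differ as drawn: C1 has O8 as its ring neighbour, and C4 has C2.

Each reaction energy is taken between the separate, relaxed molecules of the two sides; the energies are electronic, in the gas phase; one set of geometries, optimised at B3LYP-D3(BJ)/def2-SVP, serves both levels. This step's reaction energy is -44.5 kcal/mol at B3LYP/def2-SVP and -51.0 kcal/mol at B3LYP-D3(BJ)/def2-SVP: a shift of -6.5 kcal/mol. Over 416 counted steps of this class, the median shift is -6.9 kcal/mol, with eight of ten between -8.7 kcal/mol and -5.4 kcal/mol; among those counted, this step lies inside that span. With a further step of this class in hand, the estimate of the reaction energy at B3LYP-D3(BJ)/def2-SVP is the value at B3LYP/def2-SVP less 6.9 kcal/mol, with a margin of 1.8 kcal/mol, that span's farthest reach from its median; what the margin covers is the shift's spread among the counted steps, not the error of either level. For this step the rule yields -44.5 kcal/mol less 6.9 kcal/mol, that is -51.4 kcal/mol; the calculation at B3LYP-D3(BJ)/def2-SVP has -51.0 kcal/mol; the difference, 0.4 kcal/mol, is inside the margin.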